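How high is the barrier for this turn? I start from the drawing.

`C1OC[CH:2]1[N:7]([CH2:6][CH2:4]CN1CCC(CC1)c1noc2c1ccc(c2)F)[C:5](=[O:8])[c:1]1cccc[cH:3]1`

I see a benzene ring joined through C5-C1 to a carbonyl carbon. C5 carries O8 and N7. N7 holds an oxetane ring through C2. N7 also holds a chain through C6, and C6-C4 leads on toward a piperidine ring. That ring carries a benzisoxazole with a fluorine on its benzene part. The moving part is C5-N7. The step is a rotation around the bond from carbon to nitrogen in a tertiary amide. My numbers need a source, and I name it now. The origin of both energies and geometries is a neural network potential, OrbMol v2. A blind forecast came first, and I retell it.

The forecaster saw only the drawing and the motion, and began from the amide link, where turning the bond costs the nitrogen lone-pair donation into the carbonyl. The benzene ring on C5 already sat twisted out of the amide plane, offering little competing conjugation, and the forecaster placed benzamides below simple amides. It then trimmed the barrier further: the branched oxetane carbon C2 crowded the planar form before the turn and that strain eased at the saddle point, the oxetane oxygen withdrew electron density from nitrogen, and the gas phase took away the stabilisation a polar medium gives the planar amide. Comparing the ends, it pictured C2 moving from beside the small O8 to a place against the benzene ring, with the slim C6 swapping the other way. That swap looked mildly costly, though the twisted ring tolerated it, and a small rise seemed likely. At the saddle point it saw nitrogen pyramidalising, overlap with the carbonyl lost, and C5-N7 stretching toward a single-bond length.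

The calculation comes next. Counting starts at the starting form, with gas-phase electronic energy. I climb and find a climb of 13.3 kcal/mol to the saddle point. A single initial conformer lies behind the barrier. I also read a barrier of 15.9 kcal/mol for the way back. The second minimum sits 2.6 kcal/mol below the first. On the barrier the forecaster gave 14.0 kcal/mol, which is 0.7 kcal/mol too high. For the end minus the start the guess stood at 0.9 kcal/mol, 3.5 kcal/mol too high.

Now the path itself. The side of O8 is held by C2 before the turn and by C6 after the turn. The torsion angle O8-C5-N7-C6 is about 165° before the turn, 66° at the saddle and about 5° after the turn. The torsion O8-C5-N7-C2 reads -67° in the transition structure, against about -10° before the turn and about -150° after the turn. At the transition state both groups on N7 lean toward O8, one on each face of the carbonyl plane. I move to the bond lengths. C5-N7 runs from 1.37 Å through 1.43 Å in the transition structure to 1.37 Å. On the axis at the transition state the forecaster named 1.44 Å, which is 0.01 Å too long. The total of the bond angles around N7 reads about 340° at the saddle, against 360° before the turn and 356° after the turn. I look outward along the molecule, first to the benzene ring and then to the chain. The group joined through C5-C1 turns as well. The twist about C5-C1 (zero when flat) reads about 0° at the saddle point, against about 45° before the turn and about 40° after the turn. N7-C6 turns as well on the way. The torsion angle C5-N7-C6-C4 is about -90° before the turn, 4° at the saddle point and about 65° after the turn. I note a limit on this path. Just one of the two ways over the top was calculated. I end with the origin of these numbers. The potential imitates ωB97M-V/def2-TZVPD.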